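What did the forecaster have in front of it, and what was hidden? It had the two reactants, `C[C-:7]=[NH2+:3]` and `C=NNC[CH3:9]`, the product `C=NNC[CH2:9][CH:7](C)[NH2:3]`, and the list of bonds that change. It had no geometry of the saddle point and no energy. As drawn, C7 carries a formal negative charge and N3 a formal positive one. C9 is the methyl carbon at the far side of the ethyl group, and H9 is one of its hydrogens. Between reactants and product C7-H9 forms, C7-C9 forms and C9-H9 breaks, so the three reacting atoms make a ring of three at the transition state.

How high should the barrier be? The forecaster reasoned that the amino nitrogen feeds its lone pair into the empty orbital on C7. It thought that this would steady the carbene carbon and make it a poor partner for insertion. The forecaster judged the C9-H9 bond to be a strong and non-acidic one, which it thought the nearby nitrogen would help only slightly. The barrier was therefore expected to be noticeable even for a product that should lie well below the reactants. The forecaster assumed that weak contacts between the partners would take a little off that figure.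

What of the geometry? The forecaster pictured H9 as roughly shared between the two carbons but closer to C7. It expected C7-C9 to be long against its value in the product. The forecaster concluded that the transition state would be central.

The energies are electronic energies at B3LYP-D3/TZVP in the gas phase, each side as the set optimised it, each molecule on its own: the energies and the saddle point come from the RGD1 data set, which assigned the saddle point to this reaction with a trained classifier and reports no path followed from it at a DFT level. Ours are the bond orders (Wiberg, IAO basis) and the IAO charges, at B3LYP-D3(BJ)/def2-SVP on the set's geometries.

The first thing to know is where H9 sits. The optimised saddle point has a C7-H9 distance of 1.18 Å at the transition state. The forecast of 1.25 Å for C7-H9 is 0.07 Å longer than the calculated value and counts as a hit. The other side of H9 needs its own number, and the structure shows a C9-H9 distance of 1.57 Å.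

Next, how close have the two carbons come? The saddle point geometry has a C7-C9 distance of 2.44 Å. For this separation, the forecast of 2.25 Å for C7-C9 is 0.19 Å shorter than the calculated value.

Distances alone do not say how much bonding there is, which is a matter for the bond orders. The analysis yields a C7-H9 bond order of 0.68, a C7-C9 bond order of 0.45 and a C9-H9 bond order of 0.25. The bond to nitrogen deserves a look too, and it shows a C7-N3 bond order of 1.41.

What share of its whole change does each bond order represent? On the two bonds to H9: C7-H9 has made 73% of its change in bond order, and C9-H9 has made 74% of its change in bond order. For the carbon-carbon bond, C7-C9 has made 46% of its change in bond order. At the transition state, C7-H9 is further along than C7-C9. A single measure of evenness is also available, namely a synchronicity of 0.86 at the transition state. On average the three forming and breaking bonds stand at 65% of their change in bond order at the transition state. As to where the saddle point stands between the two sides, the blind forecast that the transition state would be central does not hold: this is a late transition state.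

Only the energies remain. How do the two sides compare? The calculation finds a reaction energy of -48.8 kcal/mol. The way back has a reverse barrier above the product that comes to 73.3 kcal/mol. In the forward direction the computed result is a 24.5 kcal/mol barrier above the separate reactants. Against that height, the blind forecast of 27.0 kcal/mol for the barrier lies 2.5 kcal/mol over the calculated value.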